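Groups at the reacting atoms, read straight off the drawing: `c1coc([C@H:4]2[CH:2]=[CH:5][CH2:9][CH:3]=[CH:6]2)c1>>c1coc(-[c:4]2[cH:2][cH:5][cH:9][cH:3][cH:6]2)c1.[H][H]`. As drawn, from left to right, this step is a loss of dihydrogen from a cyclohexa-1,4-diene to an arene. The reactant `[CH:5]1=[CH:2][CH:4](c2ccco2)[CH:6]=[CH:3][CH2:9]1` has a six-membered carbon ring with two ring double bonds, C2-C5 and C3-C6, and two saturated ring carbons, C4 and C9, which separate those double bonds from each other. C4 and C9 are three ring bonds apart, whichever way round the ring I count. C4 bears H4 and a furan ring, attached through the furan carbon next to the oxygen. C9 is a methylene carbon: it bears H9, one other hydrogen, and no other group. The substituent therefore stands directly on one of the two carbons that give up a hydrogen. The four remaining ring carbons, C2, C5, C3 and C6, each bear one hydrogen and no substituent. The furan ring has no labelled atom, and none of its bonds changes as drawn.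

Two bonds break: H4-C4 and C9-H9. One bond forms: H4-H9, which gives the second product, `[H][H]`. In the ring, C4-C2, C4-C6, C5-C9 and C9-C3 are drawn single in the reactant, and each gains double-bond character. C2-C5 and C3-C6, drawn double in the reactant, give up double-bond character. New in `[cH:9]1[cH:5][cH:2][c:4](-c2ccco2)[cH:6][cH:3]1` is the benzene ring, with all six ring bonds drawn alike: C4 now bears the furan ring and no hydrogen, and C9 bears a single hydrogen.

Electronic energies in the gas phase, barriers from the reactant at its lowest located minimum; both levels on geometries from B3LYP-D3(BJ)/def2-SVP. This step's barrier reads 42.8 kcal/mol at B3LYP-D3(BJ)/def2-SVP and 47.3 kcal/mol at ωB97M-V/def2-TZVP, a move by +4.5 kcal/mol. The class's own record, 73 steps computed alike: a median move of +3.6 kcal/mol, eight of ten from +3.2 kcal/mol to +4.0 kcal/mol: this step lies over the upper end of that span. The barrier at B3LYP-D3(BJ)/def2-SVP with the class's median added came within 0.4 kcal/mol of the barrier at ωB97M-V/def2-TZVP in eight of ten or more of these steps: allow for as much on a next step of the class. On this step itself 42.8 kcal/mol with the median added gives 46.4 kcal/mol, 0.9 kcal/mol from the 47.3 kcal/mol at ωB97M-V/def2-TZVP: outside that allowance.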